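Take this one from the far end: `CS(=O)(=O)[N:1]1[CH2:3][CH2:2][N:5](C(=S)SCc2ccc([N+](=O)[O-])cc2)[CH2:6][CH2:4]1`. A nitro group sits on a benzene ring, and opposite it a methylene leads to a sulfur atom and then to the thiocarbonyl carbon. That carbon is bonded to N5 of the ring, and across the ring N1 carries the methylsulfonyl group. The ring itself, C3-C2-N5-C6-C4-N1, is the moving part, and its four carbons carry only hydrogens. What happens here is a piperazine ring leaving its chair. Bonds stay as drawn from start to end, and the nitrobenzyl arm hangs off the thiocarbonyl carbon throughout. The source of energies and geometries is OrbMol v2, a neural network potential.

The forecaster began from a chair with no carbon substituents, reasoning that no large axial group stood to be relieved and that leaving the chair had to cost energy, as it did in a plain carbocyclic ring. It then saw two features that lowered that cost. N5 carried the thiocarbonyl group, whose pull on the nitrogen's lone pair left N5 almost flat, and a flat nitrogen had less torsional strain to pass through as C2 and C6 swung. N1, under the methylsulfonyl group, was only mildly pyramidal and could flatten cheaply, and the shorter carbon-nitrogen bonds helped too, which put the barrier a little under the carbocyclic value. Against that, twisting could disturb the link between N5 and the thiocarbonyl plane, and sulfur pressed on C2 and C6, which gave back part of the gain. A better sulfonyl orientation or a weak attraction across the ring seemed minor, and the nitrobenzyl arm was judged a spectator unless it folded differently. The end form was placed well above the chair but well below the crest.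

From the chair the ring moves to a boat-like form. The potential stands in for ωB97M-V with def2-TZVPD. The geometry is best followed at the two nitrogens and then around the whole ring. In the chair the sum of the three bond angles at N5 is about 355°, at the top of the barrier 360°, in the boat-like form about 360°. The angle sum at N1 moves from about 350° through 345° at the top of the barrier to about 350°. The total pucker of the ring goes from 0.57 Å in the chair to 0.58 Å at the top of the barrier and to 0.73 Å in the boat-like form. Now the energies. Counting starts at the starting form, with gas-phase electronic energy. Leaving the chair takes a climb of 6.8 kcal/mol to the saddle point. The path was followed from a single starting conformer. On the barrier the forecaster gave 9.0 kcal/mol, which is 2.2 kcal/mol too high. The step ends 3.8 kcal/mol above its start, which leaves 3.0 kcal/mol for the reverse step. For end minus start the guess came to 4.5 kcal/mol, 0.7 kcal/mol too high. The step ends before the inverted chair, which was not calculated.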